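`COCc1ccc([C:9]#[N+:1][S-:4])cc1.Br[C:2]#[CH:7]`

Take the bonds to be made, C9-C2 and S4-C7, in `COCc1ccc([C:9]#[N+:1][S-:4])cc1.Br[C:2]#[CH:7]>>COCc1ccc(-[c:9]2[n:1][s:4][cH:7][c:2]2Br)cc1`. And the bonds to be broken? No atom pair comes apart: C9-N1 and C2-C7, each drawn as a triple bond on the left, give up bond order and remain as ring bonds on the right.

Who are the partners? On the left you have `COCc1ccc([C:9]#[N+:1][S-:4])cc1`, a six-membered carbon ring carrying a chain of three atoms, C9, N1 and S4, attached through C9. The chain bears formal charges: plus on N1, minus on S4. The other partner is `[CH:7]#[C:2]Br`, which has just two carbons: C2 bears the bromine and C7 bears the hydrogen.

Now look at the ends. The chain ends in C9 and S4, the alkyne in C2 and C7, so you can write two pairings of these four atoms. Which pairing does the drawn product carry? C9 is bonded to C2, and S4 is bonded to C7. The bromine therefore stands on the ring carbon next to the one carrying the six-membered carbon ring, and the hydrogen stands on the carbon next to sulfur.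

Count the ring in `COCc1ccc(-[c:9]2[n:1][s:4][cH:7][c:2]2Br)cc1`: five atoms, namely one nitrogen, one sulfur and three carbons. N1 stays between C9 and S4, and the formal charges of the chain are gone from the drawing. What of the methoxymethyl group? It stands para to C9 on the six-membered carbon ring, and no bond in it changes. All of this is one step, with one saddle point between the partners and the ring.

No structure was relaxed in a solvent: each number there rests on single points at the gas-phase geometries and is set against the gas phase; energies are electronic, at B3LYP-D3(BJ)/def2-SVP, the barrier counted from the complex of the two partners; 0.5 kcal/mol or less counts as about the same. The calculation finds a barrier of 15.3 kcal/mol in the gas phase for this step. For acetonitrile, the conductor-like model raises the barrier by 0.9 kcal/mol; SMD raises it by 0.2 kcal/mol: the second counts as about the same as in the gas phase. For toluene, the conductor-like model raises the barrier by 0.4 kcal/mol; SMD leaves it unchanged to the tenth of a kcal/mol: both count as about the same as in the gas phase. Acetonitrile and toluene leave the barrier about where the other does, 0.5 kcal/mol apart, both in the conductor-like model. Charges are IAO charges. The labelled atoms are, as drawn, C9, N1 and S4 of the chain and C2 and C7 of the alkyne; at them C9-C2 and S4-C7 form, while C9-N1 and C2-C7 give up bond order. At the transition state the labelled atoms bear about as much charge, signs aside, as at the reactant end of the path. Of every 100 steps computed alike whose labelled atoms bear about as much charge, signs aside, at the transition state, acetonitrile in the conductor-like model lowers the barrier in 46, leaves it about the same in 36 and raises it in 18: this step is one of the 18 with the higher barrier; in SMD acetonitrile leaves this step's barrier about the same.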